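Question: by which bond changes does the cation `[CH2:6]=[CH:3]C(=[OH+])[C:4](=[CH2:8])Cl` turn into the cyclic cation `OC1=C(Cl)CC[CH+]1`, and what does the path between them look like?

C6-C8 is the one bond that has to be made, and no bond has to be broken. C6-C3 drops to a single bond, and C4-C8 drops to a single bond, as does the carbon-oxygen double bond. With labels on the reacting atoms, the change is `[OH+]=C([CH:3]=[CH2:6])[C:4](Cl)=[CH2:8]>>OC1=[C:4](Cl)[CH2:8][CH2:6][CH+:3]1`. The reactant has one central carbon, which carries the oxygen with the formal positive charge, and two arms attached to it. One arm runs through C3 to the methylene end C6. The other runs through C4, which bears the chlorine, to the methylene end C8. The new bond joins these two ends. The product has a five-membered ring that contains the carbon with the hydroxyl group. In that ring, the oxygen-bearing carbon is doubly bonded to C4, which keeps its chlorine, and the formal positive charge now stands on C3.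

The structures leave several things open. Where on the path does the transition state lie? How high is it? How many stages does the path have? And where does the energy stand once the two methylene ends are bonded?

Two conventions are needed for the answer. Unless something else is named, an energy here is an electronic energy at B3LYP-D3(BJ)/def2-SVP in the gas phase, and a barrier is counted from the minimum at the reactant end of the path. Bond orders are Wiberg bond orders in the IAO basis.

The thing to watch along the path is the distance between C6 and C8, the two ends that have to meet. In the calculation, at 25% of the stretch of the path in which the bonds change the electronic energy at B3LYP-D3(BJ)/def2-SVP in the gas phase is 10.7 kcal/mol above the minimum at the reactant end of the path, with C6-C8 at 2.44 Å (bond order 0.19).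

Next comes the saddle point that separates the two ends of the path, and its place is the thing to settle. In the computed path, the transition state comes at 45% of the stretch of the path in which the bonds change. Judged by how far the bond changes have come, the transition state is early. The height of this saddle point is a barrier of 13.4 kcal/mol in electronic energy above the minimum at the reactant end of the path at B3LYP-D3(BJ)/def2-SVP in the gas phase. The same saddle point carries a barrier of 14.1 kcal/mol in electronic energy above the minimum at the reactant end of the path at ωB97M-V/def2-TZVP//B3LYP-D3(BJ)/def2-SVP in the gas phase.

How many stages lie between reactant and product? The path runs in one stage.

Now to the new bond itself. At what point of the path does C6-C8 reach the middle of its change? C6-C8 reaches half of its change at 56% of the stretch of the path in which the bonds change.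

The remaining place to look is the end of the stretch, at the new bond between the two methylene carbons. The calculation places it as follows in energy and distance: at 98% of the stretch of the path in which the bonds change the electronic energy at B3LYP-D3(BJ)/def2-SVP in the gas phase is 9.4 kcal/mol below the minimum at the reactant end of the path, with C6-C8 at 1.59 Å (bond order 0.94).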